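Look at what sits around the reacting atoms: `C[Si](C)(C)[C:5]1=[CH:10][C@H:11]2[O:6][C:7](=O)[C@@H:4]1[C:2](Br)=[CH:1]2>>C[Si](C)(C)[c:5]1[cH:10][cH:11][cH:1][c:2](Br)[cH:4]1.O=[C:7]=[O:6]`. What do you see at C4? It carries one hydrogen and the bridge carbon C7, and its ring neighbours are C5, which bears the trimethylsilyl group, and C2, which bears the bromine. Now go to the other bridgehead. C11 carries one hydrogen and the bridge oxygen O6, and its ring neighbours are C10 and C1. The reactant holds a six-membered carbon ring. The bridge runs from C11 through O6 and C7 to C4, and C7 also carries the carbonyl oxygen. Two bonds break, C4-C7 and C11-O6. On the right-hand side you find the silyl group and the bromine still on the ring, and O6 and C7 leave in carbon dioxide. As drawn, from left to right, this step is a retro-Diels-Alder loss of carbon dioxide from the bicyclic adduct of a 2-pyrone and an alkyne.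

From the structures alone, what would you expect? The forecaster reasoned that both bridge bonds would have to stretch a good deal before the forming ring could repay the cost, so the transition state should lie in the central region. The forecaster argued that stretching C4-C7 would put negative character on C4, which C5 with its silyl group and the bromine on C2 should stabilise. Stretching C11-O6 would put cationic character on C11, and those two groups should stabilise that poorly. So C4-C7 should run ahead of C11-O6. The forecaster also expected a single transition state with no intermediate, so the path should run in one stage. The forecaster thought a loss of carbon dioxide of this kind should need heating.

Now walk along the path with me. Barriers are counted from the minimum at the reactant end of the path; unless something else is named they are given in electronic energy, in the gas phase, at B3LYP-D3(BJ)/def2-SVP. Bond orders are Wiberg bond orders in the IAO basis. Keep your eye on C4-C7 and C11-O6. 2% into the stretch of the path in which the bonds change, the electronic energy at B3LYP-D3(BJ)/def2-SVP in the gas phase stands at 4.5 kcal/mol above the minimum at the reactant end of the path; C4-C7 is 1.56 Å long (bond order 0.88), C11-O6 is 1.58 Å long (0.81).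

Where does the transition state lie? The transition state lies at 35% of the stretch of the path in which the bonds change. The blind forecast that the transition state would be central does not hold: the two breaking bonds have made 38% of their change in bond order at the transition state, on average: by that measure (under 40% early, over 60% late) it is early; where it lies on the way, in per cent of the stretch, is another measure.

How high is that point? The calculation gives a barrier of 19.5 kcal/mol in electronic energy above the minimum at the reactant end of the path at ωB97M-V/def2-TZVP//B3LYP-D3(BJ)/def2-SVP in the gas phase. Right beside it stands a barrier of 14.2 kcal/mol in electronic energy above the minimum at the reactant end of the path at B3LYP-D3(BJ)/def2-SVP in the gas phase. The blind forecast of 28.0 kcal/mol for the barrier in electronic energy above the minimum at the reactant end of the path at B3LYP-D3(BJ)/def2-SVP in the gas phase came out 13.8 kcal/mol too high.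

Which of the two bonds moves first? The blind forecast that C4-C7 would change before C11-O6 along the path does not hold: along the path C11-O6 changes before C4-C7. You can place each bond on the stretch: C11-O6 reaches half of its change at 35% of the stretch of the path in which the bonds change, and C4-C7 reaches half of its change at 53% of that stretch.

Now the shape of the path. The blind forecast that the path would run in one stage holds: along the path the bonds change in one stage.

Look once more at C4-C7 and C11-O6. 96% into the stretch of the path in which the bonds change, the electronic energy at B3LYP-D3(BJ)/def2-SVP in the gas phase stands at 22.1 kcal/mol below the minimum at the reactant end of the path; C4-C7 is 2.34 Å long (bond order 0.09), C11-O6 is 2.38 Å long (0.02). The point at 96% of that stretch is not the path's end: its energy stands 29.0 kcal/mol above the minimum at the product end of the path. The calculation gives a reaction energy of -51.1 kcal/mol in electronic energy between the minima at the two ends of the path at B3LYP-D3(BJ)/def2-SVP in the gas phase.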